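Student: When somebody quotes "the barrier" of this cycloaddition, which number is meant?

Tutor: Start with the structures. The diene `[CH2:6]=[CH:5]/[CH:4]=[CH:8]/SC` carries a methylthio group on its end carbon C8, and its other end, C6, is a plain methylene. The partner `O=C1[CH:3]=[CH:2]CO1` is a five-membered lactone. Its ring double bond runs between C2 and C3, where C3 is joined to the carbonyl carbon and C2 to the ring methylene next to oxygen. In the labelled product `CS[C@H:8]1[CH:4]=[CH:5][CH2:6][C@@H:3]2C(=O)OC[C@H:2]12` two bonds are new: C6-C3 forms and C8-C2 forms. A cyclohexene results, fused to the lactone. At the saddle point the reacting atoms make a ring of six atoms, and the arrangement is exo.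

The forecaster reasoned that the sulfur group feeds electrons into the diene and should make the climb easier than for a bare diene. It thought the lactone pulls electrons only weakly, so the climb was expected to be of middling height. For the reaction energy the forecaster argued that trading two pi bonds for two sigma bonds should release much energy. It expected some of that to be taken back by the fused ring system and by the conjugation that sulfur and carbonyl would give up.

Now a convention is needed: the level is ωB97M-V/def2-TZVP//B3LYP-D3(BJ)/def2-SVP in the gas phase and the energies are given in electronic energy, unless something else is named; a barrier is counted from the separated molecules. For this saddle point the calculation finds a 19.6 kcal/mol barrier in electronic energy above the separated molecules at ωB97M-V/def2-TZVP//B3LYP-D3(BJ)/def2-SVP in the gas phase. On the height of the climb, the blind forecast of 20.0 kcal/mol for the barrier in electronic energy above the separated molecules at ωB97M-V/def2-TZVP//B3LYP-D3(BJ)/def2-SVP in the gas phase lies 0.4 kcal/mol over the calculated value and counts as a hit. The two sides of the equation are linked by a reaction energy in electronic energy between the separate, relaxed molecules of the two sides at ωB97M-V/def2-TZVP//B3LYP-D3(BJ)/def2-SVP in the gas phase that comes to -43.0 kcal/mol. The blind forecast of -30.0 kcal/mol for the reaction energy in electronic energy between the separate, relaxed molecules of the two sides at ωB97M-V/def2-TZVP//B3LYP-D3(BJ)/def2-SVP in the gas phase lies 13.0 kcal/mol over the calculated value.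

Next, keep the saddle point and change the kind of energy. With the vibrations of the ground state counted in, the result is a 21.8 kcal/mol barrier in electronic energy with zero-point energy above the separated molecules at ωB97M-V/def2-TZVP//B3LYP-D3(BJ)/def2-SVP in the gas phase. The enthalpy of activation is the heat content of the transition state minus that of the starting molecules, thermal terms included. Here it appears as a 20.8 kcal/mol barrier in enthalpy above the separated molecules at ωB97M-V/def2-TZVP//B3LYP-D3(BJ)/def2-SVP in the gas phase. The step to free energy is another matter: going from electronic energy to free energy (harmonic, 1 atm) at B3LYP-D3(BJ)/def2-SVP in the gas phase raises the barrier, counted from the separated molecules, by 16.4 kcal/mol. With the low modes treated after Grimme one obtains a 36.1 kcal/mol barrier in free energy (low modes after Grimme, 1 atm) above the separated molecules at ωB97M-V/def2-TZVP//B3LYP-D3(BJ)/def2-SVP in the gas phase. A change of standard state leaves a 34.2 kcal/mol barrier in free energy (low modes after Grimme, 1 M) above the separated molecules at ωB97M-V/def2-TZVP//B3LYP-D3(BJ)/def2-SVP in the gas phase.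

Last, the starting point of the count. The two molecules can first settle into a complex, and from there the same saddle point stands as a 25.1 kcal/mol barrier in electronic energy above the complex of the two partners at ωB97M-V/def2-TZVP//B3LYP-D3(BJ)/def2-SVP in the gas phase.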